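For the step `C[N:8]=[C:1]=NCC#N.C[C:3](=[O:7])[OH:5]>>C[NH:8]/[C:1](=N/CC#N)[O:7][C:3](C)=[O:5]`, which bonds are made and broken, and what correction links its two reaction energies? Two bonds have to be made, N8-H5 and C1-O7, and one has to be broken, O5-H5. The step drawn here, read from left to right, is an addition of a carboxylic acid to a carbodiimide over a ring of six, giving the O-acylisourea. Two molecules stand on the left side and one on the right. The carbodiimide `C[N:8]=[C:1]=NCC#N` has C1 as its central carbon, with N8 attached by a double bond. The carboxylic acid `C[C:3](=[O:7])[OH:5]` has O5 as its hydroxyl oxygen, carrying H5, and O7 as its carbonyl oxygen on C3. The single molecule on the right is the O-acylisourea `C[NH:8]/[C:1](=N/CC#N)[O:7][C:3](C)=[O:5]`. The hydrogen H5 is the atom that passes from O5 to N8, and the oxygen that bonds to C1 is O7, the one that carried no hydrogen in the acid. N8-C1 drops to a single bond. C3-O5 rises to a double bond, and O7-C3 drops to a single bond. O5 is then the carbonyl oxygen of the product, and O7 is the oxygen between C1 and C3. A methyl group sits on N8, and another sits on C3. The second nitrogen on C1 carries a cyanomethyl group. All three species are neutral as drawn. Both reaction energies are taken between the separate, relaxed molecules of the two sides, the reactant side's energy being taken off the product side's; a single level serves throughout, B3LYP-D3(BJ)/def2-SVP in the gas phase, for geometries and harmonic frequencies too; in this class two molecules become one; free energies are for ideal gases at 298.15 K, each species at 1 atm. For this step the calculation gives a reaction energy of -25.3 kcal/mol in electronic energy and of -8.3 kcal/mol in free energy: its correction is +17.0 kcal/mol. Two molecules end as one, so free motion has turned into vibration: the entropy term alone comes to +14.9 kcal/mol; beside the entropy term stands +2.1 kcal/mol of zero-point energy and thermal enthalpy. Over all 22,021 computed steps in which two molecules become one, whatever their class, none larger than 28 non-hydrogen atoms, +18.1 kcal/mol is the median correction, and from +16.1 kcal/mol to +19.7 kcal/mol lie four in five; so a step of no known class is estimated by its electronic reaction energy plus 18.1 kcal/mol, with 2.0 kcal/mol as the margin. The margin is too narrow for some kinds of joining, though, whose correction is only about 15 kcal/mol. Within the class, over 49 counted steps, the correction has its median at +15.1 kcal/mol; +14.5 kcal/mol to +16.5 kcal/mol holds four of five; the step told here stands over that range. With the class known, add 15.1 kcal/mol to a further step's electronic reaction energy to get the one in free energy, with a margin of 1.4 kcal/mol, as far as that range reaches from the median; such a margin covers the correction alone and says nothing of how accurate either reaction energy is. The coarser rule, worked on this step, gives -7.2 kcal/mol where the calculation has -8.3 kcal/mol: 1.1 kcal/mol apart, inside the coarser rule's margin of 2.0 kcal/mol. The class's rule yields -25.3 kcal/mol plus 15.1 kcal/mol, that is -10.2 kcal/mol, and leaves 1.9 kcal/mol to the computed -8.3 kcal/mol: outside the class's margin of 1.4 kcal/mol; of the two the rule by the count of molecules lands nearer.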